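Student: What happens, bond by bond, when the small ring `c1co[nH]1` opens, and how high is the climb?

Tutor: Start with what the drawing shows. The reactant, with labels `[o:3]1[cH:2][cH:8][nH:1]1`, is a ring of four atoms: N1, O3, C2 and C8. N1 carries a hydrogen and is joined to O3 on one side and to C8 on the other. C2 and C8 each carry one hydrogen and lie opposite the nitrogen-oxygen link. The product, `[H]/[N:1]=[CH:8]\[CH:2]=[O:3]`, is an open chain of the same four atoms. To get from one drawing to the other, N1-O3 breaks. N1-C8 rises to a double bond, and C2-O3 rises to a double bond too. C2-C8 drops to a single bond. No hydrogen moves to another atom.

Before any number, consider what someone would say from the drawings alone. A forecaster reasoned that a single bond between nitrogen and oxygen should be weak. It reasoned that the open chain, with its two polar double bonds next to each other, should lie well below the ring in energy. The forecaster inferred that the saddle point should therefore come early, with the breaking bond stretched only a short way there. It thought that the hydrogens would simply ride along with their atoms, and that nothing would call for an intermediate or a hidden second event. The forecaster concluded that the barrier should be smaller than that of the all-carbon ring opening of the same kind.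

Now walk the path from the ring end to the chain end. Two conventions come in here. On energies, barriers are counted from the minimum at the reactant end of the path; unless something else is named they are given in electronic energy, in the gas phase, at B3LYP-D3(BJ)/def2-SVP. On bonding, the bond orders are of Wiberg's kind, in the IAO basis.

The place to watch is the gap between N1 and O3, and the top of the climb is a good place to stop: at 44% of the stretch of the path in which the bonds change the electronic energy at B3LYP-D3(BJ)/def2-SVP in the gas phase is 21.1 kcal/mol above the minimum at the reactant end of the path, with N1-O3 at 1.88 Å (bond order 0.68). Where that spot lies on the way matters as well, and the transition state lies at 44% of the stretch of the path in which the bonds change. On the position of the saddle point, the blind forecast that the transition state would be early holds: judged by how far the bond changes have come, the transition state is early.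

How high is that top? For the ring opening the calculation finds a 21.1 kcal/mol barrier in electronic energy above the minimum at the reactant end of the path at B3LYP-D3(BJ)/def2-SVP in the gas phase. A single-point energy on the same geometries yields a 23.6 kcal/mol barrier in electronic energy above the minimum at the reactant end of the path at ωB97M-V/def2-TZVP//B3LYP-D3(BJ)/def2-SVP in the gas phase. As for the height, the blind forecast of 21.0 kcal/mol for the barrier in electronic energy above the minimum at the reactant end of the path at B3LYP-D3(BJ)/def2-SVP in the gas phase lies 0.1 kcal/mol under the calculated value and counts as a hit.

Beyond the top, keep your eye on the same pair of atoms and on the energy, close to the chain end of the stretch: at 91% of the stretch of the path in which the bonds change the electronic energy at B3LYP-D3(BJ)/def2-SVP in the gas phase is 3.5 kcal/mol below the minimum at the reactant end of the path, with N1-O3 at 2.08 Å (bond order 0.16).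

What remains is whether anything interrupts the way from ring to chain. The blind forecast that the path would run in one stage holds: the path has a single stage.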